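Before anything is claimed about this step, what do the drawings themselves allow? On the left stand two ketenes. In `[O:6]=[C:4]=CBr` a bromine sits on the carbon next to C4, and C4 is the central carbon of that ketene, double-bonded to O6. In `O=[C:2]=[CH:1]C(F)(F)F` a trifluoromethyl group and a hydrogen sit on C1, and C1 is double-bonded to C2, the central carbon of the second ketene, which carries its own oxygen. The trifluoromethyl group therefore stands directly on a reacting atom, while the bromine stands on a carbon that bears a hydrogen and is joined to C4.

Which bonds are gained, and which are lost, on the way to `O=[C:2]1[O:6]/[C:4](=C/Br)[C@H:1]1C(F)(F)F`? Two bonds form, C1-C4 and C2-O6. C1-C2 drops to a single bond, and C4-O6 drops to a single bond. The drawn product has a four-membered ring with one oxygen in it. C2 keeps its own oxygen as a carbonyl group, and the carbon that bears the bromine stays double-bonded to C4, outside the ring. The step drawn here, read from left to right, is a [2+2] cycloaddition of two ketenes to a 4-alkylidene beta-lactone (the diketene type).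

What might one suppose from the structures alone, with no energy at hand? The forecaster reasoned that C1 would act as the nucleophilic end of its ketene. It reasoned that C4 would be strongly electrophilic, with the bromine and O6 pulling density away. The forecaster concluded that C1-C4 should form first. That bond was expected to leave O6 enolate-like and well placed to swing in on C2. C2-O6 should then close once the carbon-carbon bond had largely formed. The forecaster pictured a single transition state with the two bond formations separated in time, so that the path would run in two stages. The transition state was expected to be central, with C1-C4 developed and C2-O6 still long. The forecaster argued that the withdrawing groups on both partners would raise the cost of the first approach, and that the electrophilic C4 should partly make up for it. The barrier was guessed from that balance.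

So what has to be known? The height of the top, its place on the path, the sequence of the two new bonds, and the shape of the path as a whole. Two conventions come in here. Energies are given in electronic energy at B3LYP-D3(BJ)/def2-SVP in the gas phase, unless something else is named, and a barrier is counted from the complex of the two partners. By bond order is meant the Wiberg bond order in the IAO basis, by charge the IAO charge.

Where do the atoms stand at the opening of the stretch in which the bonds change? The two distances to look at are those between C1 and C4 and between C2 and O6, and beside them the energy. 3% into the stretch of the path in which the bonds change, the electronic energy at B3LYP-D3(BJ)/def2-SVP in the gas phase stands at 16.0 kcal/mol above the complex of the two partners; C1-C4 is 2.42 Å long (bond order 0.09), C2-O6 is 2.54 Å long (0.03).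

How high is the top, then? The calculation gives a barrier of 28.2 kcal/mol in electronic energy above the complex of the two partners at B3LYP-D3(BJ)/def2-SVP in the gas phase. Beside it stands a barrier of 28.3 kcal/mol in electronic energy above the complex of the two partners at ωB97M-V/def2-TZVP//B3LYP-D3(BJ)/def2-SVP in the gas phase. The blind forecast of 27.0 kcal/mol for the barrier in electronic energy above the complex of the two partners at B3LYP-D3(BJ)/def2-SVP in the gas phase came out 1.2 kcal/mol too low, which counts as a hit.

A height still leaves open the place. Where along the path does the top stand? The transition state lies at 41% of the stretch of the path in which the bonds change. What do the two forming bonds look like at that place? 41% into the stretch of the path in which the bonds change, the electronic energy at B3LYP-D3(BJ)/def2-SVP in the gas phase stands at 28.2 kcal/mol above the complex of the two partners; C1-C4 is 1.90 Å long (bond order 0.49), C2-O6 is 2.21 Å long (0.17). Set side by side there, at the transition state, C1-C4 is further along than C2-O6. How far has the change as a whole come at the top? The blind forecast that the transition state would be central does not hold: judged by how far the bond changes have come, the transition state is early.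

The sequence needs a measure that covers the whole stretch and not one point alone. Each new bond can be timed by the place where it stands midway through its change. C1-C4 reaches half of its change at 42% of the stretch of the path in which the bonds change, and C2-O6 reaches half of its change at 67% of that stretch. The blind forecast that C1-C4 would change before C2-O6 along the path holds: along the path C2-O6 lags behind C1-C4.

Does the distance between those two places divide the path into parts? The forecast that the path would run in two stages does not hold: along the path the bonds change in one stage.

One check remains: the far end of the stretch, where the same two bonds can be read once more. What do they show at the last point on offer? 99% into the stretch of the path in which the bonds change, the electronic energy at B3LYP-D3(BJ)/def2-SVP in the gas phase stands at 6.8 kcal/mol below the complex of the two partners; C1-C4 is 1.53 Å long (bond order 0.96), C2-O6 is 1.44 Å long (0.91). At 99% of that stretch the path is not yet at its end: the energy there lies 18.4 kcal/mol above the minimum at the product end of the path. The calculation closes with a reaction energy of -25.2 kcal/mol in electronic energy between the minima at the two ends of the path at B3LYP-D3(BJ)/def2-SVP in the gas phase.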